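A: Take the bonds in `CC(=O)N[C@H]1C[C@@H:3]2[CH:2]=[CH:5][C@H:4]1[N:7]=[N:8]2>>CC(=O)N[C@H]1C[CH:3]=[CH:2][CH:5]=[CH:4]1.[N:8]#[N:7]`. C3-N8 and N7-C4 break, and no bond forms between atoms that were apart. In the reactant N7 and N8 bridge C3 and C4, and the six-membered carbon ring carries an amide group on the carbon next to C4.

B: What becomes of the atoms left behind?

A: C3-C2 rises to a double bond, C4-C5 rises to a double bond, and C5-C2 drops to a single bond. N8-N7 ends as the triple bond of dinitrogen.

As drawn, from left to right, this step is a retro-Diels-Alder loss of dinitrogen from the bicyclic adduct of an azine and an alkene.

B: How high is the saddle point of this step? Is that one number, once zero-point energy and the rest come in? And where does the count start?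

A: Start with the bare electronic energy. Barriers are counted from the reactant at its lowest located minimum; unless something else is named they are given in electronic energy, in the gas phase, at ωB97M-V/def2-TZVP//B3LYP-D3(BJ)/def2-SVP. The saddle point of this step has a barrier in electronic energy above the reactant at its lowest located minimum at ωB97M-V/def2-TZVP//B3LYP-D3(BJ)/def2-SVP in the gas phase that comes to 10.1 kcal/mol.

B: What comes next?

A: With zero-point energy the saddle point shows a barrier in electronic energy with zero-point energy above the reactant at its lowest located minimum at ωB97M-V/def2-TZVP//B3LYP-D3(BJ)/def2-SVP in the gas phase that comes to 8.3 kcal/mol.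

B: And the enthalpy? What is that term, exactly?

A: The enthalpy of activation is the enthalpy of the saddle point minus that of the reactant, so electronic energy with zero-point and thermal terms on both sides. Computed, the step has a barrier in enthalpy above the reactant at its lowest located minimum at ωB97M-V/def2-TZVP//B3LYP-D3(BJ)/def2-SVP in the gas phase that comes to 8.5 kcal/mol.

B: Free energy next, with every mode harmonic.

A: That kind brings a barrier in free energy (harmonic, 1 atm) above the reactant at its lowest located minimum at ωB97M-V/def2-TZVP//B3LYP-D3(BJ)/def2-SVP in the gas phase that comes to 8.4 kcal/mol.

B: The low modes can be treated another way.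

A: With that treatment the step shows a barrier in free energy (low modes after Grimme, 1 atm) above the reactant at its lowest located minimum at ωB97M-V/def2-TZVP//B3LYP-D3(BJ)/def2-SVP in the gas phase that comes to 8.2 kcal/mol.

B: And the standard state?

A: With harmonic modes, the other standard state brings a barrier in free energy (harmonic, 1 M) above the reactant at its lowest located minimum at ωB97M-V/def2-TZVP//B3LYP-D3(BJ)/def2-SVP in the gas phase that comes to 8.4 kcal/mol. With the low modes after Grimme, it brings a barrier in free energy (low modes after Grimme, 1 M) above the reactant at its lowest located minimum at ωB97M-V/def2-TZVP//B3LYP-D3(BJ)/def2-SVP in the gas phase that comes to 8.2 kcal/mol.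

B: Are the shifts on hand at the level of the geometry too?

A: Going from electronic energy to electronic energy with zero-point energy at B3LYP-D3(BJ)/def2-SVP in the gas phase lowers the barrier, counted from the reactant at its lowest located minimum, by 1.8 kcal/mol. Likewise, going from electronic energy to free energy (low modes after Grimme, 1 M) at B3LYP-D3(BJ)/def2-SVP in the gas phase lowers the barrier, counted from the reactant at its lowest located minimum, by 1.9 kcal/mol.

B: Now the starting point. The reactant here is one molecule, with no partner to separate from. What is the zero?

A: All of these barriers count from the reactant at its lowest located minimum. The minimum at the reactant end of the path is a starting point of its own, and from it the calculation has a barrier in electronic energy above the minimum at the reactant end of the path at ωB97M-V/def2-TZVP//B3LYP-D3(BJ)/def2-SVP in the gas phase that comes to 10.0 kcal/mol.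

B: Where does the step lead?

A: The step has a reaction energy in electronic energy between the minima at the two ends of the path at B3LYP-D3(BJ)/def2-SVP in the gas phase that comes to -37.0 kcal/mol. The step shows a reaction energy in electronic energy between the minima at the two ends of the path at ωB97M-V/def2-TZVP//B3LYP-D3(BJ)/def2-SVP in the gas phase that comes to -39.2 kcal/mol.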